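`[H]/N=[C:1](/C)[NH2:9].N/[CH:2]=[CH:6]\N`

Four atoms form the ring in which the bonds change at the transition state: C1 and N9 of `[H]/N=[C:1](/C)[NH2:9]`, and C2 and C6 of the carbon-carbon double bond in the partner. C1-C2 forms, N9-C6 forms, C1-N9 breaks, and C6-C2 drops to a single bond. Read off the structures, N9 leaves C1 for C6, and C1 picks up C2 in its place. For the amino member the whole step is `[H]/N=[C:1](/C)[NH2:9].N/[CH:2]=[CH:6]\N>>[H]/N=[C:1](/C)[C@@H:2](N)[CH:6](N)[NH2:9]`.

The partner is `N/[CH:2]=[CH:6]\N` in the amino member and `N/[CH:2]=[CH:6]\O` in the hydroxy member. That is the one change: the group on C6. C6 is itself a ring atom, and it takes on the new bond to N9. The amino group on C2 and the whole of the other molecule stay as they are.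

What does the swap on C6 do to the barrier? Does it show up in N9-C6, the bond made at the carbon that carries the group? Or in C1-C2, made at its neighbour? And what happens to the C1-N9 bond that has to break?

For the energies, barriers are counted from the complex of the two partners; unless something else is named they are given in electronic energy, in the gas phase, at ωB97M-V/def2-TZVP//B3LYP-D3(BJ)/def2-SVP. In the calculation, from the amino member to the hydroxy member the barrier in electronic energy above the complex of the two partners at ωB97M-V/def2-TZVP//B3LYP-D3(BJ)/def2-SVP in the gas phase goes up by 1.9 kcal/mol, from 54.9 kcal/mol to 56.8 kcal/mol.

Now to the two transition states, one bond at a time. The group stands on C6. The bond to look at next is N9-C6. By bond order is meant the Wiberg bond order in the IAO basis, at B3LYP-D3(BJ)/def2-SVP. On this bond, the two members are about the same in the N9-C6 distance and the share of its change in bond order that N9-C6 has made, all at the transition state.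

The neighbouring carbon C2 comes next, with the new bond C1-C2. C1-C2 at the transition state of the amino member, 1.68 Å, is shorter than that bond at the transition state of the hydroxy member, 1.75 Å. As for how far it has come, the share of its change in bond order that C1-C2 has made at the transition state of the hydroxy member, 69%, is smaller than that at the transition state of the amino member, 78%. How do the two new bonds stand against each other inside each member? At the transition state of the amino member, C1-C2 is further along than N9-C6, and at the transition state of the hydroxy member, N9-C6 is less advanced than C1-C2.

The bond that breaks is C1-N9. The optimised structures have C1-N9 measuring 1.57 Å at the transition state of the amino member and C1-N9 measuring 1.54 Å at the transition state of the hydroxy member. The share of its change in bond order that C1-N9 has made at the transition state of the amino member, 33%, is larger than that at the transition state of the hydroxy member, 27%. Set beside the forming bond at C1, at the transition state of the amino member, C1-N9 is less advanced than C1-C2, and C1-C2 is further along than C1-N9 at the transition state of the hydroxy member.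

Where on the path do these structures sit? The transition state is central in both members.

Where does the step end? The products are `[H]/N=[C:1](/C)[C@@H:2](N)[CH:6](N)[NH2:9]` and `[H]/N=[C:1](/C)[C@H:2](N)[C@@H:6]([NH2:9])O`, with N9 and the varied group both on C6. By calculation, the reaction energy in electronic energy between the minima at the two ends of the path at ωB97M-V/def2-TZVP//B3LYP-D3(BJ)/def2-SVP in the gas phase for the amino member, -4.9 kcal/mol, is higher than that for the hydroxy member, -6.7 kcal/mol.

How does the barrier go with the C1-C2 distance at the transition state?

In this pair the lower barrier in electronic energy above the complex of the two partners at ωB97M-V/def2-TZVP//B3LYP-D3(BJ)/def2-SVP in the gas phase goes with the shorter C1-C2 distance at the transition state.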